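Groups first, as drawn: `Fc1ccc([N:1]=[N+:8]=[N-:7])cc1.O=C(C(F)(F)F)[CH:9]=[CH2:5]>>O=C(C(F)(F)F)[C@@H:9]1[N:1](c2ccc(F)cc2)[N:8]=[N:7][CH2:5]1`. N1 carries the para-fluorophenyl ring and is the substituted end of the azide, N8 is its central nitrogen, and N7 is its terminal nitrogen. On the alkene, C9 bears the carbonyl that carries the trifluoromethyl group, and C5 is a bare methylene end. N1-C9 and N7-C5 are the new bonds. C9-C5 drops to a single bond. N1-N8 drops to a single bond as well. The product ring holds five atoms: N1, N8, N7, C5 and C9.

The step drawn here, read from left to right, is a 1,3-dipolar cycloaddition of an azide to an alkene.

The forecaster reasoned that the fluorinated carbonyl would pull electron density out of the double bond. It argued that this would lower the empty pi orbital of the alkene. The azide was expected to supply the filled orbital. The forecaster concluded that this pairing would narrow the frontier gap and that the barrier would sit below that of an unactivated alkene. The forecaster also reasoned that trading two pi systems for two sigma bonds should make the ring closure strongly downhill.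

Now the climb itself. The setting, unless another is named: electronic energy, ωB97M-V/def2-TZVP//B3LYP-D3(BJ)/def2-SVP, the gas phase, with a barrier measured from the separated molecules. The calculation gives a barrier of 16.3 kcal/mol at ωB97M-V/def2-TZVP//B3LYP-D3(BJ)/def2-SVP in the gas phase, in electronic energy, above the separated molecules. The blind forecast of 15.5 kcal/mol for the barrier in electronic energy above the separated molecules at ωB97M-V/def2-TZVP//B3LYP-D3(BJ)/def2-SVP in the gas phase proved 0.8 kcal/mol too low, which counts as a hit.

From where can that climb be counted? The other starting point gives a barrier of 21.7 kcal/mol at ωB97M-V/def2-TZVP//B3LYP-D3(BJ)/def2-SVP in the gas phase, in electronic energy, above the complex of the two partners. How far apart do the two zeros lie on the geometry's own footing? Counted from the complex of the two partners the barrier in electronic energy at B3LYP-D3(BJ)/def2-SVP in the gas phase is 8.1 kcal/mol higher than counted from the separated molecules. One caution: in a basis of this size each partner borrows the other's basis functions once the two are close, which lowers the complex and the transition state by a few kcal/mol against the separated molecules (basis-set superposition).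

Next, the same structures under other functionals. On the geometries optimised at B3LYP-D3(BJ)/def2-SVP, the saddle point's and those of the minima on both sides, the barrier in electronic energy above the separated molecules in the gas phase comes to 9.0 kcal/mol at B3LYP-D3(BJ)/def2-SVP, 16.4 kcal/mol at B3LYP/6-31G(d), 18.2 kcal/mol at M06-2X/def2-TZVP, 12.6 kcal/mol at PBE0-D3(BJ)/def2-TZVP and 16.3 kcal/mol at ωB97M-V/def2-TZVP. Taking the shifts in turn, from B3LYP-D3(BJ)/def2-SVP to B3LYP/6-31G(d)//B3LYP-D3(BJ)/def2-SVP the barrier, counted from the separated molecules, rises by 7.4 kcal/mol; both barriers are in electronic energy in the gas phase. Likewise, from B3LYP-D3(BJ)/def2-SVP to M06-2X/def2-TZVP//B3LYP-D3(BJ)/def2-SVP the barrier, counted from the separated molecules, rises by 9.2 kcal/mol; both barriers are in electronic energy in the gas phase. Last of these, from B3LYP-D3(BJ)/def2-SVP to PBE0-D3(BJ)/def2-TZVP//B3LYP-D3(BJ)/def2-SVP the barrier, counted from the separated molecules, rises by 3.6 kcal/mol; both barriers are in electronic energy in the gas phase.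

Solvent comes at the end of the list. Going from the gas phase to a conductor-like polarizable continuum model of acetonitrile at B3LYP-D3(BJ)/def2-SVP, in electronic energy, raises the barrier, counted from the separated molecules, by 1.5 kcal/mol. Then, going from the gas phase to the SMD (solvation model based on density) continuum model of acetonitrile at B3LYP-D3(BJ)/def2-SVP, in electronic energy, moves the barrier, counted from the separated molecules, by 0.0 kcal/mol: the two values count as about the same. Next, going from the gas phase to a conductor-like polarizable continuum model of toluene at B3LYP-D3(BJ)/def2-SVP, in electronic energy, moves the barrier, counted from the separated molecules, by 0.9 kcal/mol: the two values count as about the same. With the remaining model, going from the gas phase to the SMD (solvation model based on density) continuum model of toluene at B3LYP-D3(BJ)/def2-SVP, in electronic energy, moves the barrier, counted from the separated molecules, by 0.3 kcal/mol: the two values count as about the same.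

Where does the step lead? The path ends with a -19.8 kcal/mol reaction energy at ωB97M-V/def2-TZVP//B3LYP-D3(BJ)/def2-SVP in the gas phase, in electronic energy, between the minima at the two ends of the path. The geometry's functional has a -15.1 kcal/mol reaction energy at B3LYP-D3(BJ)/def2-SVP in the gas phase, in electronic energy, between the minima at the two ends of the path. The two sides show a -26.4 kcal/mol reaction energy at ωB97M-V/def2-TZVP//B3LYP-D3(BJ)/def2-SVP in the gas phase, in electronic energy, between the separate, relaxed molecules of the two sides. The blind forecast of -38.0 kcal/mol for the reaction energy in electronic energy between the separate, relaxed molecules of the two sides at ωB97M-V/def2-TZVP//B3LYP-D3(BJ)/def2-SVP in the gas phase proved 11.6 kcal/mol too low.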